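As drawn, `o1[cH:6][cH:3][cH:2][cH:7]1` is a five-membered ring in which C6 and C7 flank the ring oxygen, with C3 and C2 between them. Its partner `O=[N+]([O-])/[CH:9]=[CH:8]/C(F)(F)F` carries a nitro group on C9 and a trifluoromethyl group on C8, on opposite sides of the double bond. In the product `O=[N+]([O-])[C@@H:9]1[C@H:6]2O[C@H:7]([CH:2]=[CH:3]2)[C@H:8]1C(F)(F)F` C6-C9 forms and C7-C8 forms. C6-C3 drops to a single bond, C2-C7 drops to a single bond and C9-C8 drops to a single bond. C3-C2 rises to a double bond. The reacting atoms form a ring of six atoms at the transition state, and the path treated is the endo one.

From the structures alone, the forecaster reasoned that the nitro and trifluoromethyl groups would pull electrons from the alkene and that this should ease the climb against a plain alkene. The forecaster argued that the diene would have to give up its cyclic stabilisation on the way, so the climb was expected to stay appreciable. The forecaster concluded that the same forfeit should leave the adduct only mildly below the starting molecules.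

A word on convention comes before any energy: barriers are counted from the separated molecules; unless something else is named they are given in electronic energy, in the gas phase, at ωB97M-V/def2-TZVP//B3LYP-D3(BJ)/def2-SVP. For this saddle point the calculation gives a barrier in electronic energy above the separated molecules at ωB97M-V/def2-TZVP//B3LYP-D3(BJ)/def2-SVP in the gas phase that comes to 11.5 kcal/mol. On the height of the climb, the blind forecast of 17.0 kcal/mol for the barrier in electronic energy above the separated molecules at ωB97M-V/def2-TZVP//B3LYP-D3(BJ)/def2-SVP in the gas phase lies 5.5 kcal/mol over the calculated value. The two sides of the equation are separated by a -20.7 kcal/mol reaction energy in electronic energy between the separate, relaxed molecules of the two sides at ωB97M-V/def2-TZVP//B3LYP-D3(BJ)/def2-SVP in the gas phase. The blind forecast of -9.0 kcal/mol for the reaction energy in electronic energy between the separate, relaxed molecules of the two sides at ωB97M-V/def2-TZVP//B3LYP-D3(BJ)/def2-SVP in the gas phase lies 11.7 kcal/mol over the calculated value.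

The same saddle point can be quoted in other kinds of energy. With vibrations at their lowest level included, going from electronic energy to electronic energy with zero-point energy at B3LYP-D3(BJ)/def2-SVP in the gas phase raises the barrier, counted from the separated molecules, by 1.4 kcal/mol. The enthalpy of activation is the difference in heat content between the transition state and its reference, thermal terms of motion included. Computed for this case, going from electronic energy to enthalpy at B3LYP-D3(BJ)/def2-SVP in the gas phase moves the barrier, counted from the separated molecules, by 0.7 kcal/mol, which counts as about the same. The free energy is another matter: going from electronic energy to free energy (harmonic, 1 atm) at B3LYP-D3(BJ)/def2-SVP in the gas phase raises the barrier, counted from the separated molecules, by 14.8 kcal/mol. With the low modes treated separately one finds a barrier in free energy (low modes after Grimme, 1 atm) above the separated molecules at ωB97M-V/def2-TZVP//B3LYP-D3(BJ)/def2-SVP in the gas phase that comes to 26.6 kcal/mol. A change of standard state leads to a barrier in free energy (low modes after Grimme, 1 M) above the separated molecules at ωB97M-V/def2-TZVP//B3LYP-D3(BJ)/def2-SVP in the gas phase that comes to 24.7 kcal/mol.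

There remains the starting point of the count. The two partners form a complex ahead of the saddle point, and from it the optimised structures yield a barrier in electronic energy above the complex of the two partners at ωB97M-V/def2-TZVP//B3LYP-D3(BJ)/def2-SVP in the gas phase that comes to 18.1 kcal/mol. In free energy the same reference gives a barrier in free energy (low modes after Grimme, 1 atm) above the complex of the two partners at ωB97M-V/def2-TZVP//B3LYP-D3(BJ)/def2-SVP in the gas phase that comes to 20.3 kcal/mol.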